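`C[C:3]#[N+:2][C-:4](C1OCCO1)[CH:7]=[CH2:8]`

The bonds to be made and broken all lie among C3, N2, C4, C7 and C8, and you can read them off this reaction: `C[C:3]#[N+:2][C-:4](C1OCCO1)[CH:7]=[CH2:8]>>C[C:3]1=[N:2][C:4](C2OCCO2)=[CH:7][CH2:8]1`. As drawn, from left to right, this step is a 1,5-electrocyclisation of a C-vinyl nitrile ylide.

What are you looking at on the left? Follow the open chain of five atoms: C3, N2, C4, C7, C8. C3 carries a methyl group and is joined to N2 by a triple bond. N2 bears the formal positive charge. C4 bears the formal negative charge and is joined by single bonds to N2 and to C7. C7 is a vinyl carbon with one hydrogen, and a double bond joins it to C8, the methylene end of the chain.

Which groups sit on these atoms? The methyl group stands on C3. On C4 stands a dioxolane, a five-membered ring attached through the carbon between its two oxygens. Those two oxygens are therefore two bonds away from C4. C7 and C8 carry hydrogens alone.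

What has to happen? The methylene end has to reach the far end of the chain: C3-C8 forms, and it is the one new bond of the step. Which bond breaks? None, as drawn: every atom of the chain stays joined to its neighbours, and the other changes are changes of order. C3-N2 goes from a triple bond to a double bond. C7-C8 drops to a single bond. C4-C7 rises to a double bond.

And what do you have on the right? Count round the new ring: C3, N2, C4, C7, C8, five atoms, closed by C3-C8. C3 still carries its methyl group, and it now has a double bond to N2 and a single bond to C8. C8 is a ring methylene with its two hydrogens. C4 still carries the dioxolane, and its double bond runs to C7, which keeps its one hydrogen. Both formal charges have gone: the product is a neutral ring with two double bonds, one between carbon and nitrogen and one between carbon and carbon.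

A bond's progress is the share made of its change in Wiberg bond order from end to end of the path; the energies, electronic, in the gas phase, at B3LYP-D3(BJ)/def2-SVP, count from the minimum at the reactant end of the path. 12.7 kcal/mol is the barrier, -42.8 kcal/mol the reaction energy. The saddle point in numbers: C3-C8 2.45 Å (bond order 0.32). There the forming bond has come 24% of its way; in its class, 66 steps computed alike, the median is 25% and eight of ten lie between 24% and 25%: this step lies at the lower edge of that span, within a point of its end. Halved at the median of their reaction energies, -42.9 kcal/mol, these steps show a median of 24% at the saddle points of the more downhill half and of 25% in the other half: within a point of each other: in this class the two halves do not part; this step is of the less downhill half. Three classes computed alike, in the order of their median reaction energies, each with that median and with the median of how far the bonds have come at its saddle points: this step's own class, 66 steps: -42.9 kcal/mol, 25%; 2,132 steps of the kind a Claisen-type [3,3]-sigmatropic rearrangement of an allyl vinyl or allyl aryl ether, sulfide or amine: -16.3 kcal/mol, 44%; 60 steps of the kind a four-centre elimination of a hydrogen halide: +14.1 kcal/mol, 50%. Within one point of the median of this step's class: there lie eight of ten or more of its steps, and so much a next step of the class has to allow for. On the same geometries the more reliable ωB97M-V/def2-TZVP gives this step a reaction energy of -52.2 kcal/mol. At ωB97M-V/def2-TZVP the median reaction energy for this step's class would be about -51 kcal/mol in place of -42.9 kcal/mol.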